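`C[B:4](C)[O:1][C:2](C#N)=[CH2:3].[CH2:5]=[O:7]>>C[B:4](C)[O:7][CH2:5][CH2:3][C:2](C#N)=[O:1]`

`C[B:4](C)[O:1][C:2](c1ccc(Br)cc1)=[CH2:3].[CH2:5]=[O:7]>>C[B:4](C)[O:7][CH2:5][CH2:3][C:2](c1ccc(Br)cc1)=[O:1]`

One class holds both reactions shown: taken from left to right as drawn, either one is an aldol addition of a boron enolate to an aldehyde over a ring of six in which boron passes from the enolate's oxygen to the aldehyde's.

The single change between the two structures is the group on C2: a cyano group in the cyano member, a 4-bromophenyl group in the 4-bromophenyl member. Each left-hand side holds two separate molecules. One is the enolate, in which O1 carries B4 with its two methyl groups, and C2, bonded to O1, is double-bonded to the terminal methylene carbon C3. The other is formaldehyde, with C5 double-bonded to O7. Each right-hand side holds one open-chain molecule, in which B4 stands on O7 and the chain runs from O7 through C5 and C3 to C2, with O1 double-bonded to C2. In both members C3-C5 forms, B4-O7 forms and O1-B4 breaks. C2-O1 rises to a double bond, C3-C2 drops to a single bond, and O7-C5 drops to a single bond. On both sides the changed group is therefore attached directly to an atom whose bonds change, and C2 has O1 and C3 as its other neighbours. The cyano group is joined to C2 through its carbon, and the 4-bromophenyl group through a ring carbon. The bromine stands on the ring carbon opposite that one, away from every atom whose bonds change.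

For both members the reaction energy is taken between the separate, relaxed molecules of the two sides, right-hand side less left-hand side; at neither level is a structure relaxed again: reactants and products stand as optimised at B3LYP-D3(BJ)/def2-SVP; the four reaction energies are electronic energies, computed for the gas phase; lower means further towards the negative; at 1.0 kcal/mol or less apart, two reaction energies are too close to call.

At B3LYP-D3(BJ)/def2-SVP, -31.4 kcal/mol is computed as the reaction energy of the cyano member, -37.0 kcal/mol as that of the 4-bromophenyl member; the 4-bromophenyl member's reaction energy is the lower of the two, by 5.6 kcal/mol.

At ωB97M-V/def2-TZVP the reaction energy of the cyano member is -30.1 kcal/mol and that of the 4-bromophenyl member -35.0 kcal/mol, so that the 4-bromophenyl member lies 4.9 kcal/mol lower.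

The difference, the 4-bromophenyl member's reaction energy less the cyano member's, is what a formal exchange would cost or give: the 4-bromophenyl member's reaction forwards together with the cyano member's backwards.

Between B3LYP-D3(BJ)/def2-SVP and ωB97M-V/def2-TZVP the shifts in reaction energy are +1.3 kcal/mol for the cyano member, +2.0 kcal/mol for the 4-bromophenyl member: the difference goes from -5.6 kcal/mol to -4.9 kcal/mol, a change of 0.7 kcal/mol.

For 43 counted pairs from 38 reactions of the class, a pair's difference changes by a median of 0.3 kcal/mol, against 1.4 kcal/mol for a reaction energy alone, both as sizes; in eight pairs out of ten the change is 0.8 kcal/mol or less; of 29 pairs with a lower member at B3LYP-D3(BJ)/def2-SVP, that member is still the lower at ωB97M-V/def2-TZVP in 27, the other one in none, and the call is too close in 2; this pair is one of the pairs counted for the class.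

For a pair of the class that was not counted, take the difference at ωB97M-V/def2-TZVP to be its value at B3LYP-D3(BJ)/def2-SVP: within 0.8 kcal/mol of that value eight times out of ten; the ranking is kept in 27 of 29 ranked pairs; single reaction energies are shifted at least twice as much, 1.4 kcal/mol against 0.3 kcal/mol in the median; what is measured is the change of level, not the error of either level.

In this pair the difference changes by 0.7 kcal/mol, within the rule's 0.8 kcal/mol; the ranking is the same both times: the 4-bromophenyl member lies lower at B3LYP-D3(BJ)/def2-SVP and at ωB97M-V/def2-TZVP.

How often such an estimate holds was counted on some computed cases of the class; for further cases it may hold less often.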